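Look at the step as drawn, and take the reacting atoms one at a time: `c1(cc(c(c(c1)OC)OC)OC)Nc1nc(Cl)nn[c:1]1[Cl:3].C[NH:8]C>>c1(nc([c:1](nn1)[NH+:8](C)C)Nc1cc(OC)c(c(c1)OC)OC)Cl.[Cl-:3]`.

What sits on C1? It bears Cl3, and it belongs to a six-membered ring that holds three nitrogen atoms. One ring neighbour of C1 is a ring nitrogen. The other is the ring carbon that carries the aryl amino group, and the benzene ring of that group bears three methoxy groups. A second chlorine sits on another ring carbon, between two ring nitrogens. And the other partner? N8 carries two methyl groups and one hydrogen.

As drawn, the step is an attack of a neutral amine on a heteroaryl carbon that bears chlorine.

Which bonds change? C1-N8 forms and C1-Cl3 breaks, in the same step. Now compare the two sides: the left is neutral, while on the right N8 keeps its hydrogen and carries a positive charge, and Cl3 stands alone as chloride.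

So you have three questions. How long are these two bonds at the saddle point? Which partner gives electrons? How high does the barrier lie?

Take the lengths. For the bond that breaks, the computation gives C1-Cl3 at 1.73 Å at the path's reactant end, and for the bond that forms, it has C1-N8 at 1.46 Å at the end of the path. And the picture between those two? The optimised structure has lengths of 1.77 Å for C1-N8 and 1.96 Å for C1-Cl3 at the saddle point.

A word on terms: GFN2-xTB provided both the charges and the Wiberg bond orders. What are the bond orders of the two changing bonds? You find C1-N8 with a bond order of 0.54 at the transition state, and C1-Cl3 with a bond order of 0.71.

Which partner gives electrons, then? In the calculation, the dimethylamine has given up charge at the saddle point, and the substrate has taken up charge at the saddle point.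

Now the energy.

Both energies and geometries are those of OrbMol v2, a neural network potential.

Here, the measure is gas-phase electronic energy, from the separate molecules, save where noted.

How high is this step? You are looking at a 21.1 kcal/mol barrier. The path began from a single starting conformer. The potential aims to copy ωB97M-V in def2-TZVPD. One shift fitted to DFT on steps of this kind lowered the energy of the saddle point by three tenths of a kcal/mol.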